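`CO[c:6]1[cH:3][cH:8]c(=O)o[cH:5]1.CO[C:7]#[CH:1]>>CO[C:6]1=[CH:3][C@@H:8]2C(=O)O[C@H:5]1[CH:1]=[C:7]2OC`

`CO[c:6]1[cH:3][cH:8]c(=O)o[cH:5]1.C[C:7]#[CH:1]>>CO[C:6]1=[CH:3][C@@H:8]2C(=O)O[C@H:5]1[CH:1]=[C:7]2C`

Each of the two reactions drawn here, read from left to right, is a Diels-Alder reaction of a 2-pyrone with an alkyne.

The single change between the two structures is the group on C7 of the alkyne: a methoxy group in the methoxy member, a methyl group in the methyl member. The other alkyne carbon, C1, carries a hydrogen atom in both. The other partner is the same in both reactions, a pyrone with a methoxy group on C6. The pyrone is a six-membered ring of five carbon atoms and one oxygen atom, with a carbonyl group beside that oxygen. Around the ring, C8 stands next to the carbonyl carbon, C3 between C8 and C6, and C5 between C6 and the ring oxygen. Two bonds form in each reaction, C8-C7 and C5-C1, and no bond breaks. C3-C6 rises to a double bond, C8-C3 and C6-C5 each drop to a single bond, and C7-C1, a triple bond, drops to a double bond. The changed group sits directly on C7, an atom of a new bond. Each product is a bridged bicyclic lactone: C8 and C5 are the bridgeheads, linked by three two-atom bridges, namely C3 and C6, C7 and C1, and the carbonyl carbon and ring oxygen.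

Gaps of 1.0 kcal/mol or less are left uncalled; the geometries come from B3LYP-D3(BJ)/def2-SVP for both levels; the zero of both barriers is the separated molecules; all barriers here are electronic energies in the gas phase.

At B3LYP-D3(BJ)/def2-SVP one finds a barrier of 17.3 kcal/mol for the methoxy member and of 17.9 kcal/mol for the methyl member, a gap of 0.6 kcal/mol: too close to call.

At ωB97M-V/def2-TZVP, the methoxy member has a barrier of 21.3 kcal/mol and the methyl member one of 22.6 kcal/mol; between the two lies a gap of 1.3 kcal/mol, the methoxy member being the lower.

Between B3LYP-D3(BJ)/def2-SVP and ωB97M-V/def2-TZVP the two barriers move by +4.0 kcal/mol (the methoxy member) and +4.7 kcal/mol (the methyl member); the methyl member's barrier less the methoxy member's makes a gap of +0.6 kcal/mol before the change and of +1.3 kcal/mol after, a move of 0.7 kcal/mol.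

With 533 pairs of 315 reactions of this class counted, a barrier's move has a median size of 4.6 kcal/mol, a gap's move one of 0.6 kcal/mol, and eight of ten gaps move by no more than 1.4 kcal/mol; among the 344 pairs with a called gap at B3LYP-D3(BJ)/def2-SVP the order is the same at ωB97M-V/def2-TZVP for 251, the other way round for 14 and too close to call for 79; this pair is one of those counted.

If a further pair of this class is in question, carry the gap over from B3LYP-D3(BJ)/def2-SVP to ωB97M-V/def2-TZVP unchanged and allow 1.4 kcal/mol, which covers eight cases of ten; a barrier by itself moves by 4.6 kcal/mol in the median, at least twice as far as a gap (0.6 kcal/mol); these numbers are on the change of level alone, not on how true either level is.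

Worked on this pair: a move of 0.7 kcal/mol, within the 1.4 kcal/mol that eight of ten keep; the order of the two is too close to call at B3LYP-D3(BJ)/def2-SVP and called at ωB97M-V/def2-TZVP, with the methoxy member the lower.

How often such an estimate holds was counted on some computed cases of the class; for further cases it may hold less often.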